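`C/[N:8]=[CH:1]/[CH:2]=[CH:3]\[O:9][Si:5](C)(C)C1CC1`

Start from two bonds: find N8-Si5 and O9-Si5 on the two sides of this reaction, `C/[N:8]=[CH:1]/[CH:2]=[CH:3]\[O:9][Si:5](C)(C)C1CC1>>C[N:8](/[CH:1]=[CH:2]\[CH:3]=[O:9])[Si:5](C)(C)C1CC1`.

As drawn, from left to right, this step is a 1,5-shift of a silyl group from oxygen to nitrogen.

Which of the two is made, and which is broken? N8-Si5 is the new bond on the product side, and O9-Si5 is gone from it. What do you have on the left? A silyl enol ether, with O9 bound to Si5 and to C3 and a double bond at C2-C3, and at the far end of the same open chain an imine, with a double bond at N8-C1. What do you have on the right? An aldehyde at C3 and O9, and an enamine nitrogen, N8, now bound to Si5. What happens to the bonds between the two ends? N8-C1 drops to a single bond, C1-C2 rises to a double bond, C2-C3 drops to a single bond, and C3-O9 rises to a double bond. What sits at the reacting atoms? Si5 carries two methyl groups and a cyclopropyl group, and N8 carries one methyl group. How is the chain drawn? On the left, C1 and O9 stand on the same side of C2-C3; on the right, N8 and C3 stand on the same side of C1-C2. You will find no formal charge on either side.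

In this class one molecule becomes another; a reaction energy here is the product side's energy less the reactant side's, taken between the reactant and the product, each at its lowest located minimum; geometries, harmonic frequencies and energies are all computed at B3LYP-D3(BJ)/def2-SVP in the gas phase; 298.15 K, every species an ideal gas at 1 atm.

A correction of +3.3 kcal/mol leads from this step's reaction energy of 1.1 kcal/mol in electronic energy to 4.4 kcal/mol in free energy.

Zero-point energy and thermal enthalpy give +0.7 kcal/mol of the correction, the entropy term +2.6 kcal/mol.

Leaving the class aside and counting all 14,077 computed steps in which one molecule becomes another, none larger than 26 non-hydrogen atoms, the corrections have their median at 0.0 kcal/mol; -1.7 kcal/mol to +2.8 kcal/mol holds four in five; for a step whose class is not counted, that gives: the electronic reaction energy as it stands, margin 2.8 kcal/mol.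

For the 66 steps counted in this class alone the correction has a median of +1.4 kcal/mol and spans +0.3 kcal/mol to +2.5 kcal/mol in four cases of five; the step told here stands over that range.

On a further step of the class the estimate of the reaction energy in free energy is its electronic reaction energy plus 1.4 kcal/mol, give or take 1.1 kcal/mol (how far that range reaches from its median); it is the correction's spread that the margin measures: how accurate the reaction energy is at this level is another matter.

On this step the coarser rule adds nothing: 1.1 kcal/mol against 4.4 kcal/mol computed, 3.3 kcal/mol apart, outside the coarser rule's margin of 2.8 kcal/mol.

Worked with the class's median, 1.1 kcal/mol plus 1.4 kcal/mol comes to 2.5 kcal/mol, 1.9 kcal/mol from the computed 4.4 kcal/mol, outside the class's margin of 1.1 kcal/mol; the nearer estimate is the class's.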